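Start with the bonds, because you can read them straight off the two structures. The reactant is `C=[C:1]([OH:5])/[CH:6]=[CH:7]/O` and the product is `C=[C:1]=[CH:6][CH:7](O)[OH:5]`. In the reactant the hydroxyl oxygen O5 sits on C1. In the product the same oxygen, still carrying its hydrogen, sits on C7, which already bears a hydroxyl group of its own. So C7-O5 forms and C1-O5 breaks. What happens to the carbon chain between them? C7-C6 drops to a single bond, and C1-C6 rises to a double bond. C1 keeps its double bond to the terminal methylene carbon, so in the product it carries two double bonds, while C7 ends with two hydroxyl groups.

How many atoms take part? Count them: C1, C6, C7 and O5. At the saddle point these reacting atoms form a ring of four atoms, with the oxygen passing from one end of the three-carbon unit to the other.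

The saddle point and the minima on both sides of it were optimised at B3LYP-D3(BJ)/def2-SVP. Every other level you are about to meet is a single point on those geometries. Two questions are open, then. How high is the barrier for this hydroxyl shift? And how much does the figure move when the level changes?

You need a convention before any energy appears: what follows is electronic energy at B3LYP-D3(BJ)/def2-SVP in the gas phase wherever nothing else is named, with each barrier counted from the minimum at the reactant end of the path.

Now the barriers, one functional after another. The calculation gives them side by side: on the geometries optimised at B3LYP-D3(BJ)/def2-SVP, the saddle point's and those of the minima on both sides, the barrier in electronic energy above the minimum at the reactant end of the path in the gas phase comes to 71.8 kcal/mol at B3LYP/def2-SVP, 75.0 kcal/mol at M06-2X/def2-TZVP, 70.9 kcal/mol at ωB97M-V/def2-TZVP and 71.8 kcal/mol at B3LYP-D3(BJ)/def2-SVP.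

What about the two ends of the path? At the level of the geometries the calculation gives a reaction energy of 14.2 kcal/mol in electronic energy between the minima at the two ends of the path at B3LYP-D3(BJ)/def2-SVP in the gas phase. With the dispersion term left out it gives a reaction energy of 13.9 kcal/mol in electronic energy between the minima at the two ends of the path at B3LYP/def2-SVP//B3LYP-D3(BJ)/def2-SVP in the gas phase. The next functional gives a reaction energy of 11.0 kcal/mol in electronic energy between the minima at the two ends of the path at M06-2X/def2-TZVP//B3LYP-D3(BJ)/def2-SVP in the gas phase. The remaining one gives a reaction energy of 10.9 kcal/mol in electronic energy between the minima at the two ends of the path at ωB97M-V/def2-TZVP//B3LYP-D3(BJ)/def2-SVP in the gas phase.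

Now set each barrier against the one at the level of the geometries, in the same order. What does the dispersion term do here? The calculation finds that at B3LYP-D3(BJ)/def2-SVP, in electronic energy, the D3(BJ) dispersion term moves the barrier, counted from the minimum at the reactant end of the path, by 0.0 kcal/mol, which counts as about the same. And the change of functional and basis set? For this saddle point, going from B3LYP-D3(BJ)/def2-SVP to M06-2X/def2-TZVP//B3LYP-D3(BJ)/def2-SVP, in electronic energy in the gas phase, raises the barrier, counted from the minimum at the reactant end of the path, by 3.2 kcal/mol. For the remaining level, going from B3LYP-D3(BJ)/def2-SVP to ωB97M-V/def2-TZVP//B3LYP-D3(BJ)/def2-SVP, in electronic energy in the gas phase, moves the barrier, counted from the minimum at the reactant end of the path, by 0.9 kcal/mol, which counts as about the same.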